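`C[C@H:7]1[C@H]2C[O:3][C@H:8]21`

A: The bonds to deal with are these: C7-H8 forms, C8-H8 breaks and C7-C8 breaks. The reactant is `C[C@H:7]1[C@H]2C[O:3][C@H:8]21`, the product `C[CH2:7][C@H]1C[O+:3]=[C-:8]1`.

B: Read the reactant for me. Where do C7 and C8 sit?

A: Both are members of a three-membered carbon ring, which shares an edge with a four-membered ring that holds O3. C7 carries the methyl group. C8 is bonded to O3 and carries H8.

B: So H8 leaves C8 for its direct neighbour C7, and the link between these two carbons is given up in the same step. What is left?

A: The small carbon ring is opened, and C7 becomes the methylene of an ethyl group on the remaining four-membered ring. C8 keeps O3 and one ring carbon as its neighbours. As drawn, C8 bears a formal negative charge and O3 a formal positive one, and O3-C8 rises to a double bond.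

B: And at the saddle point, which atoms make the ring?

A: H8, C7 and C8 form a three-membered ring there. O3-C8 lies outside it.

B: How high is the climb, and how does the number depend on the level that is asked? State the convention before any energy.

A: Here energies are given in electronic energy at B3LYP-D3(BJ)/def2-SVP in the gas phase, unless something else is named, and a barrier is counted from the minimum at the reactant end of the path. The saddle point and the minima on both sides were optimised at that level; the other two levels are single points on those structures. For this hydrogen shift the calculation finds a barrier of 54.4 kcal/mol in electronic energy above the minimum at the reactant end of the path at B3LYP-D3(BJ)/def2-SVP in the gas phase.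

B: And the product end of the path?

A: There it arrives at a reaction energy in electronic energy between the minima at the two ends of the path at B3LYP-D3(BJ)/def2-SVP in the gas phase that comes to 28.8 kcal/mol.

B: Now the next level by name.

A: It yields a barrier of 55.9 kcal/mol in electronic energy above the minimum at the reactant end of the path at M06-2X/def2-TZVP//B3LYP-D3(BJ)/def2-SVP in the gas phase. As for the shift, going from B3LYP-D3(BJ)/def2-SVP to M06-2X/def2-TZVP//B3LYP-D3(BJ)/def2-SVP, in electronic energy in the gas phase, raises the barrier, counted from the minimum at the reactant end of the path, by 1.5 kcal/mol.

B: Its reaction energy?

A: The same single points lead to a reaction energy in electronic energy between the minima at the two ends of the path at M06-2X/def2-TZVP//B3LYP-D3(BJ)/def2-SVP in the gas phase that comes to 31.5 kcal/mol.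

B: And the third level?

A: For the climb one obtains a barrier of 53.7 kcal/mol in electronic energy above the minimum at the reactant end of the path at ωB97M-V/def2-TZVP//B3LYP-D3(BJ)/def2-SVP in the gas phase, and between the two ends a reaction energy in electronic energy between the minima at the two ends of the path at ωB97M-V/def2-TZVP//B3LYP-D3(BJ)/def2-SVP in the gas phase that comes to 27.2 kcal/mol.

B: What is the shift against the geometry's own level?

A: Going from B3LYP-D3(BJ)/def2-SVP to ωB97M-V/def2-TZVP//B3LYP-D3(BJ)/def2-SVP, in electronic energy in the gas phase, moves the barrier, counted from the minimum at the reactant end of the path, by 0.6 kcal/mol, which counts as about the same.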